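Begin with the drawing and with what sits on the reacting atoms: `C[O:6]/[C:3]([C:8](=[OH+])[CH:1]=[CH2:9])=[CH:5]\c1ccccc1>>C[O:6][C:3]1=[C:8](O)[CH+:1][CH2:9][C@@H:5]1c1ccccc1`. C5 carries a hydrogen and the phenyl ring, and it is double-bonded to C3. C3 carries the methoxy group through O6. Beside C3 stands C8, the carbon of the protonated carbonyl group, and the positive charge is drawn on that oxygen. On the far side of C8 sits a vinyl group, with C1 double-bonded to the methylene end C9.

To get to the product, `C[O:6][C:3]1=[C:8](O)[CH+:1][CH2:9][C@@H:5]1c1ccccc1`, the two ends of this chain have to meet. The C9-C5 bond forms. C9-C1 drops to a single bond, and C3-C5 and the bond from C8 to its oxygen drop to single bonds as well, while C3-C8 rises to a double bond. The product has a five-membered ring. In it the positive charge is drawn on C1, a hydroxyl group stands on C8, the methoxy group remains on C3, and the phenyl ring stands on C5.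

As drawn, from left to right, this step is a Nazarov cyclisation.

How high is the climb for this ring closure? From which point on the path is it counted? What becomes of the number on other levels, with the same structures, and in a solvent?

The level is ωB97M-V/def2-TZVP//B3LYP-D3(BJ)/def2-SVP in the gas phase and the energies are given in electronic energy, unless something else is named; a barrier is counted from the reactant at its lowest located minimum. The ring closure has an 18.4 kcal/mol barrier in electronic energy above the reactant at its lowest located minimum at ωB97M-V/def2-TZVP//B3LYP-D3(BJ)/def2-SVP in the gas phase.

Now the starting point. The path itself begins at a minimum of its own at the reactant end, and that gives a second place to count from. The same saddle point carries a 10.7 kcal/mol barrier in electronic energy above the minimum at the reactant end of the path at ωB97M-V/def2-TZVP//B3LYP-D3(BJ)/def2-SVP in the gas phase.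

Next comes the method, with the structures left untouched. The barrier in electronic energy above the reactant at its lowest located minimum in the gas phase, always with the saddle point and the minima on both sides as optimised at B3LYP-D3(BJ)/def2-SVP, comes to 19.6 kcal/mol at B3LYP-D3(BJ)/def2-SVP, 17.6 kcal/mol at PBE0-D3(BJ)/def2-SVP, 18.9 kcal/mol at ωB97X-D/6-311+G(d,p), 18.9 kcal/mol at ωB97X-D/def2-TZVP and 18.4 kcal/mol at ωB97M-V/def2-TZVP. Set against the level that made the geometries, going from B3LYP-D3(BJ)/def2-SVP to PBE0-D3(BJ)/def2-SVP//B3LYP-D3(BJ)/def2-SVP, in electronic energy in the gas phase, lowers the barrier, counted from the reactant at its lowest located minimum, by 2.0 kcal/mol. Likewise, going from B3LYP-D3(BJ)/def2-SVP to ωB97X-D/6-311+G(d,p)//B3LYP-D3(BJ)/def2-SVP, in electronic energy in the gas phase, moves the barrier, counted from the reactant at its lowest located minimum, by 0.7 kcal/mol, which counts as about the same, and going from B3LYP-D3(BJ)/def2-SVP to ωB97X-D/def2-TZVP//B3LYP-D3(BJ)/def2-SVP, in electronic energy in the gas phase, moves the barrier, counted from the reactant at its lowest located minimum, by 0.7 kcal/mol, which counts as about the same.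

Last comes the surrounding medium, with a polar solvent taken ahead of a nonpolar one. Going from the gas phase to a conductor-like polarizable continuum model of acetonitrile at B3LYP-D3(BJ)/def2-SVP, in electronic energy, lowers the barrier, counted from the reactant at its lowest located minimum, by 3.1 kcal/mol, and going from the gas phase to the SMD (solvation model based on density) continuum model of acetonitrile at B3LYP-D3(BJ)/def2-SVP, in electronic energy, lowers the barrier, counted from the reactant at its lowest located minimum, by 3.4 kcal/mol. For the other solvent, going from the gas phase to a conductor-like polarizable continuum model of toluene at B3LYP-D3(BJ)/def2-SVP, in electronic energy, lowers the barrier, counted from the reactant at its lowest located minimum, by 1.7 kcal/mol, and going from the gas phase to the SMD (solvation model based on density) continuum model of toluene at B3LYP-D3(BJ)/def2-SVP, in electronic energy, lowers the barrier, counted from the reactant at its lowest located minimum, by 1.5 kcal/mol.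

Where does the step lead? It ends in the ring cation. The path has a -14.1 kcal/mol reaction energy in electronic energy between the minima at the two ends of the path at B3LYP-D3(BJ)/def2-SVP in the gas phase. It also has a -21.6 kcal/mol reaction energy in electronic energy between the minima at the two ends of the path at ωB97M-V/def2-TZVP//B3LYP-D3(BJ)/def2-SVP in the gas phase.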